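Begin with me at the reactant end of the path, where every bond is still as drawn on the left of this scheme: `CC(=O)c1cccc([C:4]#[N+:9][S-:6])c1.CO[CH:1]=[CH2:7]>>CO[C@H:1]1[S:6][N:9]=[C:4](c2cccc(C(C)=O)c2)[CH2:7]1`. As drawn, from left to right, this step is a 1,3-dipolar cycloaddition of a nitrile sulfide to an alkene.

Take the partner that holds the sulfur. You see a benzene ring with two substituents set meta to each other: an acetyl group and a short chain of three atoms, C4, N9 and S6. C4 sits on the ring and carries a triple bond to N9. N9 bears a formal plus charge, and S6, at the tip of the chain, bears a formal minus charge. Now look at the other partner. Its two alkene carbons are C1 and C7. C1 carries a methoxy group and one hydrogen, and C7 is a methylene end.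

What has to change? Read the right-hand side of the scheme and you find two new bonds. C4-C7 forms, and S6-C1 forms. C7-C1 drops to a single bond. C4-N9, drawn triple on the left, is drawn double on the right. The product has a five-membered ring, with two of its atoms from the alkene and three from the chain. The acetyl group stands on the right as it stood on the left, and the methoxy group stays on C1.

We need two conventions for the walk along the path. The level is B3LYP-D3(BJ)/def2-SVP in the gas phase and the energies are given in electronic energy, unless something else is named; a barrier is counted from the complex of the two partners. By bond order is meant the Wiberg bond order in the IAO basis.

So where does the transition state lie? The transition state lies at 27% of the stretch of the path in which the bonds change. Judged by how far the bond changes have come, the transition state is early. And how high is it? The calculation gives a barrier in electronic energy above the complex of the two partners at B3LYP-D3(BJ)/def2-SVP in the gas phase that comes to 11.2 kcal/mol. Next to it stands a barrier in electronic energy above the complex of the two partners at ωB97M-V/def2-TZVP//B3LYP-D3(BJ)/def2-SVP in the gas phase that comes to 14.6 kcal/mol.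

Where do C4-C7 and S6-C1 stand on the climb? At 25% of the stretch of the path in which the bonds change the electronic energy at B3LYP-D3(BJ)/def2-SVP in the gas phase is 11.2 kcal/mol above the complex of the two partners, with C4-C7 at 2.29 Å (bond order 0.24), S6-C1 at 3.05 Å (0.14). Do these two bonds change together or one after the other? Along the path C4-C7 changes before S6-C1. The path runs in one stage.

Now go past the saddle point and look again at C4 and C7, then at S6 and C1. At 74% of the stretch of the path in which the bonds change the electronic energy at B3LYP-D3(BJ)/def2-SVP in the gas phase is 15.0 kcal/mol below the complex of the two partners, with C4-C7 at 1.57 Å (bond order 0.93), S6-C1 at 2.48 Å (0.63).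

The point at 74% of that stretch is not the path's end: its energy stands 20.7 kcal/mol above the minimum at the product end of the path. The calculation finds a reaction energy in electronic energy between the minima at the two ends of the path at B3LYP-D3(BJ)/def2-SVP in the gas phase that comes to -35.7 kcal/mol. This step's reaction energy is better taken from ωB97M-V/def2-TZVP, which on the same geometries gives -45.7 kcal/mol.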